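`C[C:8]([CH:5]=[CH2:7])=[CH2:2].CC(=O)/[CH:9]=[CH:3]/Cl`

Notes to self on this step. Six atoms make the ring in which the bonds change: C2, C8, C5 and C7 from the diene, C3 and C9 from the alkene. The whole reaction as drawn: `C[C:8]([CH:5]=[CH2:7])=[CH2:2].CC(=O)/[CH:9]=[CH:3]/Cl>>CC(=O)[C@H:9]1[CH2:2][C:8](C)=[CH:5][CH2:7][C@@H:3]1Cl`.

The diene is `C=CC(=C)C`, labelled `C[C:8]([CH:5]=[CH2:7])=[CH2:2]`. It is a chain of four carbons in the order C2, C8, C5, C7, with C2 double-bonded to C8 and C5 double-bonded to C7. C2 and C7 are the two methylene ends. C8 is an inner carbon and carries the methyl group; C5, the other inner carbon, carries a hydrogen.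

The alkene is `CC(=O)/C=C/Cl`, labelled `CC(=O)/[CH:9]=[CH:3]/Cl`. Its double bond joins C9 and C3. C9 carries an acetyl group and C3 carries a chlorine, each next to a hydrogen, and the acetyl group and the chlorine are drawn on opposite sides of that double bond.

Now the changes, all in the same step. C7-C3 forms at one end of the diene and C2-C9 forms at the other, so the six atoms close up. C5-C8 rises to a double bond. C7-C5 drops to a single bond, C8-C2 drops to a single bond, and C3-C9 drops to a single bond. The transition state is endo, with the diene s-cis.

The product is `CC(=O)[C@H]1CC(C)=CC[C@@H]1Cl`, labelled `CC(=O)[C@H:9]1[CH2:2][C:8](C)=[CH:5][CH2:7][C@@H:3]1Cl`: a six-membered carbon ring with one double bond. Going round it: C9, C2, C8, C5, C7, C3, and back to C9. The methyl group stays on C8, now a ring alkene carbon with C5 as its partner. The acetyl group stays on C9 and the chlorine on C3, so these two groups sit on neighbouring ring carbons. C2 lies between C9 and C8; C7 lies between C5 and C3. Both C9 and C3 are drawn as stereocentres.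

This reaction's class has a card, which rests on 49 reactions of our own computing; each is, as drawn, a Diels-Alder reaction, and has a path that joins its two ends; all of them are computed here along the path that puts the dienophile's carbonyl, cyano or nitro group endo (under the diene, towards its two inner carbons) and places the carbon that bears it 1,3 to the diene's substituted carbon on the new ring, and pair a 2-substituted open-chain diene with an (E)-1,2-disubstituted alkene. A barrier counts from the separated molecules; all energies are electronic, at ωB97M-V/def2-TZVP//B3LYP-D3(BJ)/def2-SVP in the gas phase. Eight of ten barriers of the card lie between 15.5 kcal/mol and 25.4 kcal/mol; the median is 19.3 kcal/mol. How far such an estimate carries, the members show: left out in turn and given the median of the others, they are missed by 3.1 kcal/mol on the mean; for 37% of them the estimate lies within two kcal/mol. Made without this reaction, the estimate is 19.3 kcal/mol. The calculation gives a barrier of 16.8 kcal/mol. Against the card's middle eight tenths this barrier lies inside the span. At 2.5 kcal/mol too high, the estimate's miss is smaller than the card's mean error of 3.1 kcal/mol. At the saddle point, for C7-C3 the card's middle eight tenths run from 2.07 Å to 2.22 Å, the card's estimate is 2.15 Å, the calculated length 2.08 Å; for C2-C9 the card's middle eight tenths run from 2.24 Å to 2.47 Å, the card's estimate is 2.32 Å, the calculated length 2.45 Å. By how far its bonds have changed, this is an early transition state.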